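Seeing `N(C(=O)c1[c:4](cccn1)[O-:7])Cc1ccc(C(F)(F)F)cc1.C[CH2:8][Br:1]>>C(c1ccc(CNC(c2nccc[c:4]2[O:7][CH2:8]C)=O)cc1)(F)(F)F.[Br-:1]` on the board, the forecaster thought of one backside attack. As drawn, the step is a displacement of halide from an alkyl halide by an aryloxide.

Let us read the drawing. O7 sits on C4 of the pyridine ring and carries the negative charge, and the amide stands on the neighbouring ring carbon. C8 is the methylene carbon of the bromoethane, bonded to Br1. We see O7-C8 form and C8-Br1 break, and in the product the oxygen holds the ethyl group while bromide stands apart.

Now the forecaster's reasoning, with the structures alone before us. The forecaster pictured O7 attacking C8 with Br1 leaving from the opposite side. It reasoned that the charge on O7 should spread into the ring and that the carboxamide should withdraw electron density. The forecaster concluded that this nucleophile should be stabilized and fairly soft. It reasoned that the two partners should first fall into an attractive well. The electronic energy of the transition state would then lie close to that of the separate partners. Joining two molecules should add a large entropy penalty to the free energy. The forecaster concluded that the barrier should combine that electronic term with the entropy and thermal terms. It judged that the stabilized aryloxide should give only a moderate driving force. The forecaster inferred that the transition state should be fairly central to slightly early. From that it guessed a length for C8-Br1 in the transition state and one for O7-C8.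

Now we turn to the calculation. The energies and coordinates stem from OrbMol v2, which is a neural network potential. On our energies, the zero is the isolated molecules, in gas-phase free energy (low modes after Grimme, 1 atm and 298 K), where nothing else is named. For the step on the board the computation gives a 21.4 kcal/mol barrier. The blind guess of 16.0 kcal/mol for the barrier lies 5.4 kcal/mol under the calculated value. The barrier is that of one initial conformer.

How far have the bonds changed at the saddle point? GFN2-xTB gave charges and Wiberg bond orders. We write down a bond order of 0.32 for O7-C8 in the transition state beside a bond order of 0.52 for C8-Br1. On the ring side of the oxygen we see a bond order of 1.30 for C4-O7.

Now the lengths, one bond at a time. The bromoethane has C8-Br1 measuring 1.97 Å at the reactant end. Then comes C8-Br1 measuring 2.46 Å at the transition state. The guess of 2.40 Å for C8-Br1 is 0.06 Å shorter than the calculated value. On the oxygen side, the computed product has O7-C8 at 1.45 Å at the product end. Beside it we set O7-C8 measuring 2.03 Å in the transition structure. The guess of 2.00 Å for O7-C8 is 0.03 Å shorter than the calculated value. The potential aims to copy ωB97M-V with def2-TZVPD.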